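`O=[C:2]1[CH2:5][C@H:3](c2ccc(Br)cc2)[O:1]1`

Take the forecaster's position first, that of a chemist with a structure on the page and nothing computed. It had the drawing of the ring, the two fragments and the list of bonds that change, along with the method and the medium to be used. It had no energy, no distance and no bond order.

The drawing itself is simple. The ring has four members, running O1, C2, C5, C3 and back to O1. C2 carries the carbonyl oxygen, C5 is a methylene carbon, and C3 carries one hydrogen and a para-bromophenyl ring. On the way to the products, C5-C2 and C3-O1 break, C5-C3 rises to a double bond and O1-C2 rises to a double bond. What comes out is `O=[C:2]=[O:1]` along with `[CH2:5]=[CH:3]c1ccc(Br)cc1`. A practical reader wants three things from this picture: how hard the ring is to crack, how stretched the two bonds are at the top of the climb, and where on the path that top lies. None of that is on the page.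

The forecaster started from the aryl group. It reasoned that stretching C3-O1 would build positive charge on C3 and that the ring would spread that charge. It expected O1 to take up the matching negative charge. It reasoned that cleaving C5-C2 would put negative charge on a methylene carbon with nothing to help it, so that bond should trail. From the structures one would then expect C3-O1 to be clearly broken at the transition state and C5-C2 to be only moderately stretched. The forecaster thought that rings of this type would need strong heating to lose carbon dioxide, but that the help from the aryl ring would bring the cost down. With one bond largely broken and the other partly stretched, the transition state should sit near the middle of the path.

Now the optimised structures, beginning with the ring as drawn. The reactant has C5-C2 at 1.53 Å at the reactant end of the path and C3-O1 at 1.46 Å. The calculation then has C5-C2 at 1.72 Å at the transition state. The forecast of 1.90 Å for C5-C2 is 0.18 Å longer than the calculated value. The partner bond comes in with C3-O1 at 2.25 Å. The forecast of 2.20 Å for C3-O1 is 0.05 Å shorter than the calculated value and counts as a hit.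

Distances alone give only part of the story, so the next question is how far each bond has travelled in electronic terms. The charges are IAO charges and the bond orders are of Wiberg's kind, in the IAO basis, at B3LYP-D3(BJ)/def2-SVP. The bonds that break show C5-C2 with a bond order of 0.64 at the transition state and C3-O1 with a bond order of 0.16. On the other side of the ledger stand C5-C3 with a bond order of 1.21 and O1-C2 with a bond order of 1.49. C5-C2 has covered 33% of the way to its product bond order, and C3-O1 has covered 82% of the way to its product bond order. On average the two breaking bonds stand at 57% of their change in bond order. For the two bonds as a pair the calculation gives a synchronicity of 0.57 at the transition state. The blind forecast that the transition state would be central holds: the transition state is central. Along the path C3-O1 changes before C5-C2, and the path has a single stage.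

That leaves the energy of the step, the part a chemist planning around this ring cares about most. For what comes next, the level is ωB97M-V/def2-TZVP//B3LYP-D3(BJ)/def2-SVP in the gas phase and the energies are given in free energy (harmonic, 1 atm), unless something else is named; a barrier is counted from the reactant at its lowest located minimum. The step as a whole carries a reaction energy in free energy (harmonic, 1 atm) between the separate, relaxed molecules of the two sides at ωB97M-V/def2-TZVP//B3LYP-D3(BJ)/def2-SVP in the gas phase that comes to -23.3 kcal/mol. To get there the ring has to pass over a 36.3 kcal/mol barrier in free energy (harmonic, 1 atm) above the reactant at its lowest located minimum at ωB97M-V/def2-TZVP//B3LYP-D3(BJ)/def2-SVP in the gas phase. The blind forecast of 31.0 kcal/mol for the barrier in free energy (harmonic, 1 atm) above the reactant at its lowest located minimum at ωB97M-V/def2-TZVP//B3LYP-D3(BJ)/def2-SVP in the gas phase lies 5.3 kcal/mol under the calculated value.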